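The bonds to be made and broken in `COC(=O)[C@@:3]12[C@H]([Se]C)C[C@@H:5]([CH:4]=[N:9]1)[N:1]=[N:8]2>>COC(=O)[C:3]1=[N:9][CH:4]=[CH:5]C[C@H]1[Se]C.[N:1]#[N:8]` reduce to two that break, C3-N8 and N1-C5. The step drawn here, read from left to right, is a retro-Diels-Alder loss of dinitrogen from the bicyclic adduct of an azine and an alkene. The reactant `COC(=O)[C@:3]12[N:9]=[CH:4][C@H:5](C[C@H]1[Se]C)[N:1]=[N:8]2` is a bicycle with C3 and C5 as its bridgeheads. Three links of two atoms each join them: N8 and N1, double-bonded to each other; N9 and C4, an imine unit with N9 on C3; and a two-carbon link made up of a methylene group on C5 and a ring carbon on C3 that carries a selenium atom with a methyl group. C3 bears the methyl ester group as its fourth substituent, and C5 bears a hydrogen. The two breaking bonds release N8 and N1 as dinitrogen `[N:1]#[N:8]`, in which N8-N1 rises to a triple bond. The other product is the six-membered ring of `COC(=O)[C:3]1=[N:9][CH:4]=[CH:5]C[C@H]1[Se]C`. In this ring C3-N9 rises to a double bond, C4-N9 drops to a single bond and C5-C4 rises to a double bond, and C3 is now an imine carbon bearing the ester group. Both barriers are electronic energies in the gas phase, counted from the reactant at its lowest located minimum, on geometries from B3LYP-D3(BJ)/def2-SVP. The barrier of this step: 8.8 kcal/mol at B3LYP-D3(BJ)/def2-SVP; 6.8 kcal/mol at B3LYP-D3(BJ)/def2-TZVP; the move, -2.0 kcal/mol. Among the 376 steps of its class computed alike the median move is -1.3 kcal/mol; between -1.5 kcal/mol and -1.1 kcal/mol lie eight of ten: this step lies under the lower end of that span. The rule to carry over to a next step of this class computed alike: barrier at B3LYP-D3(BJ)/def2-SVP plus the class's median gives the barrier at B3LYP-D3(BJ)/def2-TZVP, within 0.2 kcal/mol for eight of ten or more of the steps counted. On this step itself the barrier at B3LYP-D3(BJ)/def2-SVP lies 2.0 kcal/mol from the one at B3LYP-D3(BJ)/def2-TZVP; the median added brings it to 7.5 kcal/mol, 0.7 kcal/mol away: outside the allowance. This step is not among the 376 steps counted.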